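`C/[CH:9]=[CH:4]\N.[H]/N=[C:3](/C)[OH:2]`

Two bonds have to be made in this step, C3-C9 and O2-C4, and one has to be given up: C3-O2 breaks. The partners are `C/[CH:9]=[CH:4]\N`, whose carbons C9 and C4 are joined by a double bond, and `[H]/N=[C:3](/C)[OH:2]`, in which C3 carries the hydroxyl oxygen O2, a methyl group and the imine nitrogen. In the product `[H]/N=[C:3](/C)[CH:9](C)[CH:4](N)[OH:2]` the hydroxyl group stands on C4, beside the amino group, while C3 is attached to C9; C4-C9 drops to a single bond. The hydroxyl group and the imidoyl carbon are thus delivered to the two ends of the alkene in the same step, and the imine unit is drawn unchanged on both sides.

At the saddle point the reacting atoms C3, O2, C4 and C9 form a ring of four atoms. The saddle point and the minima on both sides of it were optimised at B3LYP-D3(BJ)/def2-SVP in the gas phase; each further level enters as a single point on those structures.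

What is open is this: how high is the barrier of this exchange, and how far does its value depend on the level at which it is evaluated? A convention is needed at this point: barriers are counted from the separated molecules; unless something else is named they are given in electronic energy, in the gas phase, at B3LYP-D3(BJ)/def2-SVP.

With the structures held in this way, keeping the structures of the saddle point and of the minima on both sides as B3LYP-D3(BJ)/def2-SVP gave them, the barrier in electronic energy above the separated molecules in the gas phase is 48.1 kcal/mol at B3LYP-D3(BJ)/def2-SVP, 53.3 kcal/mol at M06-2X/def2-TZVP and 50.5 kcal/mol at ωB97M-V/def2-TZVP.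

The differences from the level of the geometries can then be taken one level at a time. For the former of the two single-point levels, set against B3LYP-D3(BJ)/def2-SVP, M06-2X/def2-TZVP//B3LYP-D3(BJ)/def2-SVP raises the barrier, counted from the separated molecules, by 5.3 kcal/mol, both in electronic energy in the gas phase. For the remaining level, set against B3LYP-D3(BJ)/def2-SVP, ωB97M-V/def2-TZVP//B3LYP-D3(BJ)/def2-SVP raises the barrier, counted from the separated molecules, by 2.5 kcal/mol, both in electronic energy in the gas phase.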